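A: Read the reactant `N[O:1][CH2:5][N:7](N)[CH3:3]` as drawn. N7 carries three things: the methyl carbon C3, an amino group and the methylene carbon C5. C5 is bonded on its other side to O1, and O1 bears an amino group of its own.

B: And the products?

A: They are `N[N:7]=[CH2:5]` and `N[O:1][CH3:3]`. The methyl group sits on O1 in the product, so C3-O1 forms and C3-N7 breaks. C5-O1 breaks as well, and C5-N7 rises to a double bond.

B: The reacting atoms C3, N7, C5 and O1 then make a ring of four atoms at the saddle point. What would one expect from the structures alone?

A: A forecaster who saw no number reasoned that a methyl group should shift poorly in such a ring, with both partial bonds to C3 long. It thought that the amino group on N7 could stabilise the developing double-bond character between C5 and N7. The forecaster judged that O1 would leave C5 with little build-up of charge. It reasoned that these helps should bring the barrier below that of a plain four-centre methyl shift.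

B: And on the geometry?

A: The forecaster expected the breaking bond to N7 to be somewhat shorter than the forming bond to O1, since it thought that the partly intact bond to C5 would keep O1 back. It also expected C3-N7 to be further along in bond order than C3-O1, since it pictured the lone pair of N7 as already flowing toward C5.

B: Then the saddle point itself. How long are the three bonds?

A: The calculation gives lengths of 2.04 Å for C3-O1 and 2.38 Å for C3-N7 and 1.67 Å for C5-O1 at the transition state. On the forming bond: the forecast of 2.10 Å for C3-O1 was 0.06 Å too long, which counts as a hit. On the breaking bond to nitrogen: the forecast of 2.05 Å for C3-N7 was 0.33 Å too short.

B: Lengths are one measure. How far has each bond come in bond order?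

A: One definition is needed here: by bond order is meant the Wiberg bond order in the IAO basis, by charge the IAO charge, at B3LYP-D3(BJ)/def2-SVP on the data set's geometries. On the two bonds to the methyl carbon: C3-O1 stands at 41% of its change in bond order at the transition state, and C3-N7 stands at 61% of its change in bond order. On this pair of bonds: the blind forecast that C3-N7 would be further along than C3-O1 at the transition state holds: at the transition state, C3-O1 is less advanced than C3-N7.

B: What of the bond between C5 and O1?

A: There C5-O1 stands at 34% of its change in bond order at the transition state, and at the transition state, C5-O1 is less advanced than C3-N7. The calculation also finds a C5-N7 bond order of 1.34 at the transition state.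

B: Where does that place the saddle point between the two sides?

A: Over the ring, on average the three forming and breaking bonds stand at 45% of their change in bond order, and this is a central transition state.

B: Does charge pile up on the migrating carbon or on the oxygen?

A: The calculation finds C3 with a charge of -0.30 e at the transition state and O1 with a charge of -0.31 e.

B: Now the energies. Whose are they, and how are they given?

A: The RGD1 data set gives the energies, at B3LYP-D3/TZVP; ours, on the set's geometries, are the bond orders and charges, at B3LYP-D3(BJ)/def2-SVP; the set assigned the saddle point to this reaction with a trained classifier, and it reports no path followed from it at a DFT level. As for the convention, energies are given in electronic energy at B3LYP-D3/TZVP in the gas phase, unless something else is named, and a barrier is counted from the reactant as the data set optimised it on its own.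

B: How high is the barrier?

A: The calculation gives a barrier in electronic energy at B3LYP-D3/TZVP in the gas phase (above the reactant as the data set optimised it on its own) that comes to 80.0 kcal/mol. On the height of the barrier: the blind forecast of 40.0 kcal/mol for the barrier in electronic energy at B3LYP-D3/TZVP in the gas phase (above the reactant as the data set optimised it on its own) was 40.0 kcal/mol too low.

B: How do the two sides compare?

A: The calculation gives a reaction energy of 14.1 kcal/mol in electronic energy at B3LYP-D3/TZVP in the gas phase (between the molecules of the two sides, each as the data set optimised it on its own).

B: And the way back?

A: For the reverse reaction the calculation gives a reverse barrier in electronic energy at B3LYP-D3/TZVP in the gas phase (above the separate products, each as the data set optimised it on its own) that comes to 66.0 kcal/mol.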